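`c1c2c(ccc1)[c:4]([N:7]1CCCCC1)[c:3]([s:6]2)-[c:5]1[cH:8]ccc[c:1]1[C:2]#N`

A piperidine ring, held through N7, and a cyano group are the groups to read first in `c1c2c(ccc1)[c:4]([N:7]1CCCCC1)[c:3]([s:6]2)-[c:5]1[cH:8]ccc[c:1]1[C:2]#N`, compound P, where C5-C3 joins a benzene ring to the thiophene ring of a benzothiophene. Of the four atoms beside the axis of compound P, C8 bears a hydrogen, C1 bears a cyano group, S6 is bare and C4 bears a nitrogen substituent. In `[c:14]1([c:11](ccc[cH:16]1)Cl)-[c:13]1[n:15](c(=O)c2ccccc2[n:10]1)/[N:12]=C/c1cn(-c2ccc(C)cc2)nc1-c1ccncc1`, compound Q, the groups to read first are an imine chain on N15 and the halogen on the benzene ring, and C13-C14 joins that ring to the pyrimidinone ring of a quinazolinone. Of the four atoms beside the axis of compound Q, N15 bears a nitrogen substituent, N10 is bare, C11 bears a chlorine and C16 bears a hydrogen. Each shows a turn around the bond linking two aromatic rings, by way of the flat form. The pattern at the axis is alike: a benzene ring with a hydrogen on one flank and a substituent on the other faces a heteroaromatic ring with a bare ring atom on one flank and a substituted ring atom on the other. The difference lies in the identity of these atoms: sulfur against ring nitrogen as the bare atom, carbon against ring nitrogen as the substituted atom, and cyano against chlorine on the benzene ring. The origin of both energies and geometries is a neural network potential named OrbMol v2. Rotation about each axis carries the benzene ring past its partner, and every flanking atom has to go by an atom of the other ring.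

Take compound P first. At the saddle point C1 of compound P faces S6 and C8 faces C4. The angle between the two ring planes of compound P moves from about 55° through 0° at the transition state to about 55°. Where C1 of compound P passes S6, C2···S6 closes to 2.84 Å at the saddle point. The piperidine ring hangs from the thiophene ring at the flank that meets the hydrogen-bearing C8. C4-N7 of compound P turns as well on the way. Barriers count from the starting form, as gas-phase electronic energy. The computation shows a 7.3 kcal/mol barrier for compound P. A single starting conformer stands behind each barrier. End minus start of compound P comes to 0.0 kcal/mol, and the two count as level. The potential aims to copy ωB97M-V/def2-TZVPD.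

Compound Q takes the same course through its own pairing of atoms. At the saddle point N15 of compound Q faces C16 and N10 faces C11. The twist of one ring against the other of compound Q is about 65° in the first minimum, 5° at the transition state and about 80° in the second minimum. Where N15 of compound Q passes C16, the nearest approach is N12···H16 at 2.00 Å. N12 is bonded to N15 and H16 sits on C16, which places this contact across the axis. The climb to this transition state amounts to a barrier of 15.8 kcal/mol for compound Q. The end of compound Q lies 1.1 kcal/mol above the start. One transition state was found per molecule, and more may exist. Each barrier is the energy of that saddle point above the starting form. The barrier of compound Q is 8.5 kcal/mol higher than that of compound P. Away from the axis, N12 of compound Q leads on to a pyrazole ring carrying a pyridine ring and a methylbenzene ring. These are different molecules, so a gap in barrier need not come from the axis alone.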